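The question is which bonds change in the step `C/[N+:2]([CH2-:1])=[CH:4]/c1ccccc1.FC[C:8]#[CH:6]>>C[N:2]1[CH2:1][CH:6]=[C:8](CF)[C@@H:4]1c1ccccc1`, how far they have come at the transition state, and how high the barrier is.

In the drawn structures, C4 carries a phenyl group and one hydrogen, C1 is a bare methylene end, and N2 between them bears a methyl group. C6 is the terminal alkyne carbon with its hydrogen, and C8 carries the fluoromethyl group. Partner A is `[CH2-:1]/[N+:2](C)=[CH:4]\c1ccccc1`, which bears C1, N2 and C4, and partner B is `[CH:6]#[C:8]CF`, which bears C6 and C8.

The step drawn here, read from left to right, is a 1,3-dipolar cycloaddition of an azomethine ylide to an alkyne.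

Two bonds form, C4-C8 and C1-C6, and no bond is drawn as breaking. C4-N2 drops to a single bond, C8-C6 drops to a double bond, and a five-membered ring closes through N2, C1, C6, C8 and C4.

The forecaster reasoned that a high-lying, electron-rich ylide and a weakly activated triple bond would lie close in orbital energy. It expected a low barrier from that, though a stiff alkyne should distort more. The forecaster argued that C1 would be the most carbanion-like end, and that it would meet the hydrogen-bearing C6. The forecaster thought that the phenyl group should delocalize the charge at C4 and impede the approach to C8. The forecaster concluded that C1-C6 would be the shorter of the two forming bonds and the one further along.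

Now to the transition state. The optimised structure has lengths of 2.65 Å for C4-C8 and 2.34 Å for C1-C6 at the transition state. Concerning the separation at C4, the forecast of 2.42 Å for C4-C8 was 0.23 Å too short. The forecast of 2.20 Å for C1-C6 was 0.14 Å too short, which counts as a hit. For scale, the product structure has a C4-C8 distance of 1.52 Å at the product end of the path and a C1-C6 distance of 1.50 Å.

How far have the bonds come? Bond orders are Wiberg bond orders in the IAO basis, at B3LYP-D3(BJ)/def2-SVP. In those terms the calculation shows a bond order of 0.16 for C4-C8 at the transition state and a bond order of 0.26 for C1-C6. Beside them stand a bond order of 1.29 for C4-N2 and a bond order of 2.61 for C8-C6. The two forming bonds have made 19% of their change in bond order on average. The saddle point is early, and the path has a single stage. On the relative progress of the forming bonds, the blind forecast that C1-C6 would be further along than C4-C8 at the transition state has the numbers leaning its way: they put C1-C6 ahead, though not by enough on every measure for a firm call.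

Where do the frontier orbitals stand? The gap from the HOMO of partner B to the LUMO of partner A at B3LYP-D3(BJ)/def2-SVP, 6.8 eV, is larger than the gap from the HOMO of partner A to the LUMO of partner B at B3LYP-D3(BJ)/def2-SVP, 4.5 eV.

Next come the energies. The setting, unless another is named: electronic energy, ωB97M-V/def2-TZVP//B3LYP-D3(BJ)/def2-SVP, the gas phase, with a barrier measured from the separated molecules. What does it cost to bend each partner into shape? The electronic distortion energy of partner A at B3LYP-D3(BJ)/def2-SVP in the gas phase, 5.7 kcal/mol, and that of partner B, 6.1 kcal/mol, are about the same. Against that cost stands an electronic interaction energy of -15.3 kcal/mol between the two distorted partners at the transition state at B3LYP-D3(BJ)/def2-SVP in the gas phase.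

How high is the barrier? The calculation gives a barrier that comes to -1.1 kcal/mol above the separated molecules, in electronic energy at ωB97M-V/def2-TZVP//B3LYP-D3(BJ)/def2-SVP in the gas phase. Counted from the complex, the saddle point has a barrier that comes to 5.0 kcal/mol above the complex of the two partners, in electronic energy at ωB97M-V/def2-TZVP//B3LYP-D3(BJ)/def2-SVP in the gas phase.

The minus sign means that the saddle point lies below the separated molecules, which first bind to a complex 6.1 kcal/mol below them.

The blind forecast of 12.0 kcal/mol for the barrier in electronic energy above the separated molecules at ωB97M-V/def2-TZVP//B3LYP-D3(BJ)/def2-SVP in the gas phase was 13.1 kcal/mol too high.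

The step ends with a reaction energy of -89.3 kcal/mol between the separate, relaxed molecules of the two sides, in electronic energy at ωB97M-V/def2-TZVP//B3LYP-D3(BJ)/def2-SVP in the gas phase.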